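`C[C:2](=[O:5])[C:10](C1CCCC1)=[C:4]=[O:6].FC(F)(F)[CH:3]=[O:9]`

I start with what is drawn. C2 carries a methyl group and the ketone oxygen O5. C10 carries a cyclopentyl ring and sits between C2 and C4. C4 is the ketene carbon, and it carries O6. In the other molecule, C3 carries the trifluoromethyl group, one hydrogen and the carbonyl oxygen O9. I write the step down: `C[C:2](=[O:5])[C:10](C1CCCC1)=[C:4]=[O:6].FC(F)(F)[CH:3]=[O:9]>>C[C:2]1=[C:10](C2CCCC2)[C:4](=[O:6])[O:9][C@H:3](C(F)(F)F)[O:5]1`. As drawn, from left to right, this step is a [4+2] cycloaddition of an alpha-oxoketene with a carbonyl compound to a 1,3-dioxin-4-one.

Now I read off the bonds. O5-C3 forms. C4-O9 forms. C2-C10 rises to a double bond. O5-C2 drops to a single bond. C10-C4 drops to a single bond. C3-O9 drops to a single bond. The product has a six-membered ring.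

What should happen? The forecaster reasoned that C4 would be the most electrophilic site of the ketene. It expected O9 to attack C4 while O5-C3 stayed long. The forecaster expected O5-C3 to close subsequently at the electrophilic C3. The forecaster pictured a single saddle, and it expected one continuous stage. The forecaster argued that both molecules would be activated, the ketene by its cumulated system and the aldehyde by the trifluoromethyl group. It guessed a figure for the barrier from that activation. It judged that the transition state would be central.

I commit to those four points and turn to the calculation. What follows is electronic energy at B3LYP-D3(BJ)/def2-SVP in the gas phase wherever nothing else is named, with each barrier counted from the complex of the two partners. By bond order is meant the Wiberg bond order in the IAO basis.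

I fix my eye on O5-C3 and C4-O9. At 3% of the stretch of the path in which the bonds change the electronic energy at B3LYP-D3(BJ)/def2-SVP in the gas phase is 7.2 kcal/mol above the complex of the two partners, with O5-C3 at 2.27 Å (bond order 0.11), C4-O9 at 2.49 Å (0.04).

Now the path as a whole. The blind forecast that the path would run in one stage holds: the path runs in one stage.

Where does the transition state lie? The transition state lies at 34% of the stretch of the path in which the bonds change. The blind forecast that the transition state would be central does not hold: judged by how far the bond changes have come, the transition state is early.

How high is the saddle? The calculation gives a barrier of 10.0 kcal/mol in electronic energy above the complex of the two partners at B3LYP-D3(BJ)/def2-SVP in the gas phase. On that same geometry, a second level gives a barrier of 12.1 kcal/mol in electronic energy above the complex of the two partners at ωB97M-V/def2-TZVP//B3LYP-D3(BJ)/def2-SVP in the gas phase. The blind forecast of 12.0 kcal/mol for the barrier in electronic energy above the complex of the two partners at B3LYP-D3(BJ)/def2-SVP in the gas phase lies 2.0 kcal/mol over the calculated value and counts as a hit.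

Do the two new bonds change together or one after the other? O5-C3 is half changed at 47% of the stretch of the path in which the bonds change, and C4-O9 is half changed at 54% of that stretch. On the matter of sequence, the blind forecast that C4-O9 would change before O5-C3 along the path has the numbers leaning against it: they put O5-C3 ahead, though not by enough on every measure for a firm call.

I go on along the path and look at O5-C3 and C4-O9 once more. At 75% of the stretch of the path in which the bonds change the electronic energy at B3LYP-D3(BJ)/def2-SVP in the gas phase is 12.6 kcal/mol below the complex of the two partners, with O5-C3 at 1.44 Å (bond order 0.89), C4-O9 at 1.47 Å (0.85).

The point at 75% of that stretch is not the path's end: its energy stands 14.9 kcal/mol above the minimum at the product end of the path. For the whole step, the calculation arrives at a reaction energy in electronic energy between the minima at the two ends of the path at B3LYP-D3(BJ)/def2-SVP in the gas phase that comes to -27.5 kcal/mol.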